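Which bonds have to be made and broken in `Brc1ccc([C@@H:4]2[CH:3]=[CH:2][S:7]2)cc1>>Brc1ccc(/[CH:4]=[CH:3]/[CH:2]=[S:7])cc1`? Read the two sides against each other, atom by atom. S7-C4 breaks. S7-C2 rises to a double bond. C3-C4 rises to a double bond. C2-C3 drops to a single bond. So one bond breaks, and no pair of atoms that stands apart on the left ends up bonded on the right.

What does the reactant look like? It carries a four-membered ring of one sulfur and three carbons, joined through its saturated carbon to a benzene ring with bromine in the para position.

What about S7? It begins with two single bonds, one to C2 and one to C4, and it ends with one double bond to C2. And C4? It bears the aryl group and one hydrogen on both sides of the arrow. It is the stereocentre of the reactant as drawn, and in the product it is an alkene carbon.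

Where do the electrons go? Follow them with curved arrows: the pair of S7-C4 moves into C3-C4, and the pair of the drawn C2-C3 double bond moves into S7-C2.

Does any hydrogen change place? None does, so the two sides are isomers: the ring opens to a chain that runs from the aryl group through C4, C3 and C2 to S7. You see the product drawn with the aryl group and the C2 end trans across C3-C4, and the sulfur stands at the end of the chain as the double-bonded terminus of a thioaldehyde.

Energies are electronic, at B3LYP-D3(BJ)/def2-SVP; the barrier is counted from the minimum at the reactant end of the path; each number in a solvent rests on single points at the gas-phase geometries and is set against the gas phase; 0.5 kcal/mol or less counts as about the same. The calculation finds a barrier of 14.5 kcal/mol in the gas phase. The conductor-like model lowers the barrier by 1.5 kcal/mol in acetonitrile and lowers it by 0.7 kcal/mol in toluene. SMD lowers the barrier by 1.6 kcal/mol in acetonitrile and lowers it by 1.0 kcal/mol in toluene. The conductor-like model and SMD lie within 0.5 kcal/mol of each other in the barrier, for each solvent. By charge is meant the IAO charge. The labelled atoms are the sulfur S7, the aryl-bearing carbon C4, and the two alkene carbons C2 and C3 of the reactant as drawn; S7-C4 breaks, S7-C2 and C3-C4 rise to double bonds, and C2-C3 drops to a single bond. Signs aside, the labelled atoms bear about as much charge at the transition state as at the reactant end of the path. Of every 100 steps computed alike whose labelled atoms bear about as much charge, signs aside, at the transition state, acetonitrile in the conductor-like model lowers the barrier in 51, leaves it about the same in 33 and raises it in 16: this step is one of the 51 with the lower barrier; in SMD acetonitrile lowers this step's barrier. On the same geometries the more reliable ωB97M-V/def2-TZVP gives this step a gas-phase barrier of 22.3 kcal/mol.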